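`CC(=O)[N-:6][N+:7](C)=[CH2:1].C[C:4]#[CH:2]>>CC(=O)[N:6]1[N:7](C)[CH2:1][CH:2]=[C:4]1C`

`CC(=O)[N-:6][N+:7](C)=[CH2:1].CS[C:4]#[CH:2]>>CS[C:4]1=[CH:2][CH2:1][N:7](C)[N:6]1C(C)=O`

Read from left to right, both reactions drawn here are of one class: each is a 1,3-dipolar cycloaddition of an azomethine imine to an alkyne.

One change separates the two drawings: the group on C4 of the alkyne is a methyl group in the methyl member and a methylthio group, attached through sulfur, in the methylthio member. Everything else is shared. The other partner in both is the same azomethine imine: methylene carbon C1 is double-bonded to N7, which carries a methyl group and the formal positive charge, and N7 is bonded to N6, which carries an acetyl group and the formal negative charge. Each alkyne is terminal: C2 bears a hydrogen, C4 bears the varied group, and C2-C4 is the triple bond. Two bonds form, C1-C2 and N6-C4, and no bond breaks. C1-N7 drops to a single bond, and C2-C4 is a double bond in the product. Note for later: the varied group sits directly on a reacting atom. C4 is one end of the new N6-C4 bond. Each product holds a five-membered ring with two adjacent nitrogen atoms and one carbon-carbon double bond. Round the ring the atoms run N6, N7, C1, C2, C4, closing back on N6. In each product, C4 holds the varied group and is bonded to the acetyl-bearing N6, and C1 is a ring methylene.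

Every barrier below is an electronic energy in the gas phase; at 1.0 kcal/mol or less a gap counts as too close to call; each structure is the one optimised at B3LYP-D3(BJ)/def2-SVP, whatever the level of its energy; for either member a barrier is the height above the separated molecules.

The barriers at M06-2X/def2-TZVP are 14.5 kcal/mol for the methyl member and 9.1 kcal/mol for the methylthio member; between the two lies a gap of 5.4 kcal/mol, the methylthio member being the lower.

At ωB97M-V/def2-TZVP the barrier is 14.0 kcal/mol for the methyl member and 8.9 kcal/mol for the methylthio member: the two lie 5.1 kcal/mol apart, and the methylthio member has the lower barrier.

With the change of level the methyl member's barrier moves by -0.5 kcal/mol and the methylthio member's by -0.2 kcal/mol: the gap (the methylthio member's barrier less the methyl member's) goes from -5.4 kcal/mol to -5.1 kcal/mol and so moves by 0.3 kcal/mol.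

Over 79 counted pairs, made of 92 reactions of this class, by size, the median move is 0.9 kcal/mol for a barrier and 0.2 kcal/mol for a gap, and eight gaps of ten move by 0.3 kcal/mol or less; 59 of the pairs have a gap that is called at M06-2X/def2-TZVP: at ωB97M-V/def2-TZVP the order is kept in 59 of these, turned round in none and too close to call in none; this pair is among those counted.

Where a further pair of the class comes in, the gap at ωB97M-V/def2-TZVP is estimated as the gap at M06-2X/def2-TZVP, plus or minus 0.3 kcal/mol in eight cases of ten; against a gap's 0.2 kcal/mol, a barrier's own median move is 0.9 kcal/mol: twice as much or more; the 0.3 kcal/mol comes from the spread of the gaps' moves and holds nothing of the error of either level.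

For this pair the gap's move is 0.3 kcal/mol: within the 0.3 kcal/mol of eight in ten; and the order stands: the lower barrier is the methylthio member's at M06-2X/def2-TZVP and at ωB97M-V/def2-TZVP.

How often such an estimate holds was counted on some computed cases of the class; for further cases it may hold less often.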